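A: Start with the bonds. In `C[C@H:8]([C:4]#[N:1])[CH:2]=[O:5]` the O5-N1 bond forms and the C8-C4 bond breaks, which gives `C/[CH:8]=[CH:2]\[O:5][N+:1]#[C-:4]`.
B: What happens to the skeleton between those two ends?
A: Read it off the drawings. C8-C2 rises to a double bond. C2-O5 drops to a single bond. The cyano group leaves carbon C8 and ends up attached to oxygen O5 through its nitrogen, N1, with a formal positive charge on N1 and a formal negative charge on C4.
B: And the shape at the saddle point?
A: There the reacting atoms N1, C4, C8, C2 and O5 form a ring of five atoms. The saddle point and the minima on both sides were optimised at B3LYP-D3(BJ)/def2-SVP. Every other level is a single point on those geometries.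
B: Then my questions are these. How high is the barrier? By how much does it move when the dispersion term is left out, and by how much when the level changes altogether?
A: One convention before any energy: barriers are counted from the minimum at the reactant end of the path; unless something else is named they are given in electronic energy, in the gas phase, at B3LYP-D3(BJ)/def2-SVP.
B: Good. Give me the shifts ahead of the barriers, beginning with the dispersion term.
A: The calculation finds that at B3LYP-D3(BJ)/def2-SVP, in electronic energy, the D3(BJ) dispersion term moves the barrier, counted from the minimum at the reactant end of the path, by 0.9 kcal/mol, which counts as about the same.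
B: And the other level, also taken as a single point?
A: The calculation finds that going from B3LYP-D3(BJ)/def2-SVP to ωB97M-V/def2-TZVP//B3LYP-D3(BJ)/def2-SVP, in electronic energy in the gas phase, moves the barrier, counted from the minimum at the reactant end of the path, by 0.1 kcal/mol, which counts as about the same.
B: Now the barriers themselves, level by level.
A: With the saddle point and the minima on both sides kept as optimised at B3LYP-D3(BJ)/def2-SVP, the barrier in electronic energy above the minimum at the reactant end of the path in the gas phase comes to 117.8 kcal/mol at B3LYP-D3(BJ)/def2-SVP, 118.7 kcal/mol at B3LYP/def2-SVP and 117.9 kcal/mol at ωB97M-V/def2-TZVP.
B: What lies at the product end of the path?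
A: At the level of the geometries the calculation gives a reaction energy of 80.4 kcal/mol in electronic energy between the minima at the two ends of the path at B3LYP-D3(BJ)/def2-SVP in the gas phase.
B: With the dispersion term removed?
A: The calculation gives a reaction energy of 80.4 kcal/mol in electronic energy between the minima at the two ends of the path at B3LYP/def2-SVP//B3LYP-D3(BJ)/def2-SVP in the gas phase.
B: And at the remaining level?
A: The calculation gives a reaction energy of 82.7 kcal/mol in electronic energy between the minima at the two ends of the path at ωB97M-V/def2-TZVP//B3LYP-D3(BJ)/def2-SVP in the gas phase.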